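Start with what sits on the reacting atoms of the two molecules as drawn: `[BH3-:5][NH3+:4].C/[N:3]=[CH:1]/c1ccoc1>>[BH2:5][NH2:4].C[NH:3][CH2:1]c1ccoc1`. The step drawn here, read from left to right, is a transfer of two hydrogens from an amine borane to an imine. The molecule on the left is ammonia borane, `[BH3-:5][NH3+:4]`: one nitrogen and one boron joined to each other, with three hydrogens on each atom and no other group. N4 carries the formal plus charge and B5 the formal minus charge. Of the three hydrogens on N4, H4 is the one that reacts; of the three on B5, H5 is the one that reacts. The other two on each atom stay in place. The partner, `C/[N:3]=[CH:1]/c1ccoc1`, is an imine with a double bond between C1 and N3. N3 bears a methyl group and no hydrogen. C1 bears one hydrogen and a furan ring, a five-membered ring with one oxygen, attached directly through a ring carbon that is not bonded to the oxygen. The furan ring and the methyl group take part in none of the bond changes.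

Two bonds break and two form. H4 passes from N4 to N3: H4-N4 breaks and H4-N3 forms. H5 passes from B5 to C1: B5-H5 breaks and H5-C1 forms. In the same step, C1-N3 drops to a single bond. B5-N4 is drawn as a single bond on both sides of the arrow.

The imine has become the amine `C[NH:3][CH2:1]c1ccoc1`, in which N3 bears a hydrogen beside its methyl group and C1 bears two hydrogens beside the furan ring. The borane has become `BN`, with two hydrogens on boron, two on nitrogen, and no formal charges.

B3LYP-D3(BJ)/def2-SVP for energies, geometries and harmonic frequencies alike, ideal gases at 298.15 K and 1 atm each; in this class two molecules meet at the saddle point, and barriers count from the separated molecules. Added here are the changes in zero-point energy and thermal enthalpy and the entropy term, which is minus the temperature times the change in entropy. 7.0 kcal/mol in electronic energy, 16.0 kcal/mol in free energy: a correction of +9.0 kcal/mol. The entropy term alone comes to +11.6 kcal/mol: at the saddle point two molecules move as one unit, and free motion has turned into vibration. Over 51 counted reactions of the class: a median of +10.0 kcal/mol, +9.1 kcal/mol to +11.7 kcal/mol for four in five; here it lies under that range. A margin of 1.7 kcal/mol around the electronic barrier plus 10.0 kcal/mol took in at least four in five of these reactions: keep it for a further reaction. 7.0 kcal/mol plus 10.0 kcal/mol makes 17.0 kcal/mol; computed: 16.0 kcal/mol; the gap, 1.0 kcal/mol, lies inside the margin; the margin is the longer of that range's two sides from the median, so a reaction beyond the end nearer the median can still lie inside it. This step's electronic barrier is better taken from ωB97M-V/def2-TZVP, which on the same geometries gives 14.0 kcal/mol.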